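The ring on the left of `O=[c:3]1[o:7][n:4][c:9](-[c:8]2ccccc2C(F)F)[o:6]1>>O=[C:3]=[O:7].FC(F)c1cccc[c:8]1[N:4]=[C:9]=[O:6]` has five members: C3, O7, N4, C9 and O6. C3 carries the exocyclic carbonyl oxygen and stands between the two ring oxygens, O6 and O7. C9 stands between O6 and N4 and carries the benzene ring through C8, and a difluoromethyl group sits on the ring carbon adjacent to C8, so it neighbours the atom that changes partners. Comparing the two sides of the drawing gives the bond changes. C8-N4 forms. C8-C9 breaks, N4-O7 breaks and C3-O6 breaks. C9-O6 rises to a double bond, and O7-C3 rises to a double bond. The atoms C3 and O7 leave with the carbonyl oxygen as `O=C=O`, while N4, C9 and O6 remain on the benzene ring in `O=C=Nc1ccccc1C(F)F`. The step drawn here, read from left to right, is a loss of carbon dioxide from a dioxazolone to an isocyanate (the Lossen type).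

The saddle point and the minima on both sides were optimised at B3LYP-D3(BJ)/def2-SVP, and every other level discussed here is a single point on those structures. Two questions are open for this one case. How high does the saddle point lie above the reactant, and what energy separates the two sides? What does each further level give for those two quantities? Energies are given in electronic energy at B3LYP-D3(BJ)/def2-SVP in the gas phase, unless something else is named, and a barrier is counted from the reactant at its lowest located minimum. For the saddle point, the calculation finds a barrier in electronic energy above the reactant at its lowest located minimum at B3LYP-D3(BJ)/def2-SVP in the gas phase that comes to 40.1 kcal/mol. The two sides of the step are separated by a reaction energy in electronic energy between the separate, relaxed molecules of the two sides at B3LYP-D3(BJ)/def2-SVP in the gas phase that comes to -43.4 kcal/mol.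

The second level to consider is M06-2X/6-31G(d). Its single points yield a barrier in electronic energy above the reactant at its lowest located minimum at M06-2X/6-31G(d)//B3LYP-D3(BJ)/def2-SVP in the gas phase that comes to 50.6 kcal/mol, and for the two sides they yield a reaction energy in electronic energy between the separate, relaxed molecules of the two sides at M06-2X/6-31G(d)//B3LYP-D3(BJ)/def2-SVP in the gas phase that comes to -34.9 kcal/mol. Set against B3LYP-D3(BJ)/def2-SVP, M06-2X/6-31G(d)//B3LYP-D3(BJ)/def2-SVP raises the barrier, counted from the reactant at its lowest located minimum, by 10.5 kcal/mol, both in electronic energy in the gas phase.

The third level is ωB97X-D/6-311+G(d,p), which has a different functional and a different basis set from the second. Here the saddle point stands at a barrier in electronic energy above the reactant at its lowest located minimum at ωB97X-D/6-311+G(d,p)//B3LYP-D3(BJ)/def2-SVP in the gas phase that comes to 41.4 kcal/mol, and the two sides are separated by a reaction energy in electronic energy between the separate, relaxed molecules of the two sides at ωB97X-D/6-311+G(d,p)//B3LYP-D3(BJ)/def2-SVP in the gas phase that comes to -46.4 kcal/mol. Set against B3LYP-D3(BJ)/def2-SVP, ωB97X-D/6-311+G(d,p)//B3LYP-D3(BJ)/def2-SVP raises the barrier, counted from the reactant at its lowest located minimum, by 1.2 kcal/mol, both in electronic energy in the gas phase.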